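On seeing the two structures, the forecaster thought of a ring closure in which one molecule brings four atoms and the other brings two. The molecules are `C[Si](C)(C)[C:8](=[O:3])[CH:4]=[C:9]=[O:2]` and `C[CH:5]=[O:6]`, and the product is `C[C@H:5]1[O:6][C:9](=[O:2])[CH:4]=[C:8]([Si](C)(C)C)[O:3]1`, a six-membered ring with two oxygen atoms in it. Partner A is `C[Si](C)(C)[C:8](=[O:3])[CH:4]=[C:9]=[O:2]`, which bears O2, O3, C4, C8 and C9, and partner B is `C[CH:5]=[O:6]`, which bears C5 and O6. As drawn, O3-C5 forms and C9-O6 forms, and these are the two new bonds of the ring.

The forecaster reasoned that the two new bonds would differ in character. It reasoned that C9 should be the strongly electrophilic carbon and that the lone pairs on O6 should reach for it as the dominant contact. The forecaster judged that O3 would be a weak nucleophile toward C5, so that the O3-C5 contact should stay long while C9-O6 should be the closer of the two. The forecaster argued that an attack through lone pairs should spare the molecules much bending, so the barrier should be low and the saddle point should come early on the path. The forecaster assumed that the silyl group on C8 would matter little for the forming bonds, and it thought that the methyl group on C5 would only slow the O3-C5 contact slightly.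

Now to the optimised structure of the saddle point, beginning with geometry. For the contact between the acyl oxygen and the aldehyde carbon, the calculation finds an O3-C5 distance of 2.30 Å at the transition state. On that distance, the forecast of 2.30 Å for O3-C5 is exactly the calculated value and counts as a hit. The other contact joins the ketene carbon to the aldehyde oxygen, and here the saddle point shows a C9-O6 distance of 2.18 Å. The forecast of 1.85 Å for C9-O6 is 0.33 Å shorter than the calculated value. At the far side of the path, in the closed ring, the same two contacts have settled to an O3-C5 distance of 1.43 Å at the product end of the path and a C9-O6 distance of 1.38 Å. The motion across the saddle point is soft, with a single imaginary frequency of 127i cm-1.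

How far have the bonds come at that point? A word on definitions is needed here: the charges are IAO charges and the bond orders are of Wiberg's kind, in the IAO basis, at B3LYP-D3(BJ)/def2-SVP. In these terms, O3-C5 has made 12% of its change in bond order at the transition state, and C9-O6 has made 16% of its change in bond order. As a summary figure, on average the two forming bonds stand at 14% of their change in bond order. The bonds inside the two molecules can be read in the same way: the computed values include a C5-O6 bond order of 1.75 and a C4-C9 bond order of 1.49. Concerning the place of the saddle point on the path, the blind forecast that the transition state would be early holds: this is an early transition state.

What remains is the height of the climb. The convention comes before any energy: barriers are counted from the complex of the two partners; unless something else is named they are given in electronic energy, in the gas phase, at ωB97X-D/def2-TZVP//B3LYP-D3(BJ)/def2-SVP. The cost of reshaping the two molecules is split unevenly, since the electronic distortion energy of partner B at B3LYP-D3(BJ)/def2-SVP in the gas phase, 1.0 kcal/mol, is smaller than that of partner A, 9.9 kcal/mol. Against that cost stands the pull between the two, and the 9.9 kcal/mol of electronic energy to distort partner A, the 1.0 kcal/mol of electronic energy to distort partner B and the electronic interaction energy of -14.7 kcal/mol between them add up to the barrier of -3.8 kcal/mol in electronic energy above the separated molecules at B3LYP-D3(BJ)/def2-SVP in the gas phase. The whole step, from one minimum to the other, comes with a -29.0 kcal/mol reaction energy in electronic energy between the minima at the two ends of the path at ωB97X-D/def2-TZVP//B3LYP-D3(BJ)/def2-SVP in the gas phase. For the climb itself the computed result is a barrier in electronic energy above the complex of the two partners at ωB97X-D/def2-TZVP//B3LYP-D3(BJ)/def2-SVP in the gas phase that comes to 8.6 kcal/mol. Set against this number, the blind forecast of 12.0 kcal/mol for the barrier in electronic energy above the complex of the two partners at ωB97X-D/def2-TZVP//B3LYP-D3(BJ)/def2-SVP in the gas phase lies 3.4 kcal/mol over the calculated value.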